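How high is the climb when a ring nitrogen, with a carbon carrying two methyl groups right beside it, has to push bromide off bromoethane? The drawing sets out the whole problem: `C1c2ccccc2C[N:5]1C(C)(C#CC(=O)SC)C.C[CH2:3][Br:4]>>[CH2:3]([N+:5]1(Cc2ccccc2C1)C(C)(C#CC(SC)=O)C)C.[Br-:4]`. As drawn, the step is a halide displacement at carbon by a tertiary amine.

Read the left side. N5 is the nitrogen of a five-membered ring fused to a benzene ring, and two of its three bonds run to the methylene groups of that ring. The third goes to a carbon that carries two methyl groups and an alkyne, and the other end of the alkyne bears a thioester. N5 has no hydrogen on it; in the product it holds four carbons and a formal positive charge. On the other partner, C3 is a methylene group with a methyl group and Br4 on it. Two bonds change: N5-C3 forms and C3-Br4 breaks, and Br4 comes off as bromide. The alkyne and the thioester take no part in the bonds that change.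

What does the transition state look like? How close has N5 come to C3, and how long has C3-Br4 grown? In bromoethane, the computation returns C3-Br4 measuring 1.96 Å at the start of the path. The saddle point shows N5-C3 at 1.99 Å and C3-Br4 at 2.60 Å in the transition structure. The product side has N5-C3 measuring 1.54 Å at the path's end.

How much of each bond is there at the saddle point? For these numbers, the charges and the Wiberg bond orders were taken from GFN2-xTB. The two values are a bond order of 0.38 for N5-C3 at the transition state and a bond order of 0.48 for C3-Br4.

Which partner gives electrons to the other? The substrate has given up charge at the saddle point, and the bromoethane has taken up charge at the saddle point.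

That leaves the height of the climb. A neural network potential named OrbMol v2 gave both geometries and energies. The scale is gas-phase free energy (298 K, 1 atm, Grimme's treatment of low modes), from the complex of the two partners, save where noted. This step carries a barrier of 35.2 kcal/mol. The path began from a single starting conformer. The potential imitates ωB97M-V/def2-TZVPD.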